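I start with the bonds in `c1ccc([C:4]#[N+:3][S-:5])cc1.C/[CH:1]=[CH:9]/c1ccoc1>>C[C@@H:1]1[C:4](c2ccccc2)=[N:3][S:5][C@H:9]1c1ccoc1`. C4-C1 forms and S5-C9 forms. Two bonds form, and the drawing has none that break. C1-C9 drops to a single bond. C4-N3 is drawn triple on the left and double on the right. N3 carries a formal plus and S5 a formal minus on the left, and both are neutral on the right. The methyl group stays on C1, the phenyl group on C4 and the furan ring on C9. The product is a five-membered ring holding one nitrogen and one sulfur. As drawn, from left to right, this step is a 1,3-dipolar cycloaddition of a nitrile sulfide to an alkene.

Now I need the saddle point between those two sides. I take it, with the minima on both sides, as optimised at B3LYP-D3(BJ)/def2-SVP. Every other level I use is a single point on those same structures. Here the level is B3LYP-D3(BJ)/def2-SVP in the gas phase, energies are told in electronic energy and a barrier is measured from the separated molecules, save where something else is named. I have three questions. What does each other level do to the barrier? How high is the barrier at each level? And what becomes of the reaction energy?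

I take the shifts now, and I change the basis set first. Set against B3LYP-D3(BJ)/def2-SVP, B3LYP-D3(BJ)/6-31G(d)//B3LYP-D3(BJ)/def2-SVP moves the barrier, counted from the separated molecules, by 0.2 kcal/mol: the two values count as about the same; both barriers are in electronic energy in the gas phase. I change the basis set once more. Set against B3LYP-D3(BJ)/def2-SVP, B3LYP-D3(BJ)/def2-TZVP//B3LYP-D3(BJ)/def2-SVP raises the barrier, counted from the separated molecules, by 2.7 kcal/mol; both barriers are in electronic energy in the gas phase. Now I change functional and basis set at once. Set against B3LYP-D3(BJ)/def2-SVP, M06-2X/6-311+G(d,p)//B3LYP-D3(BJ)/def2-SVP raises the barrier, counted from the separated molecules, by 5.5 kcal/mol; both barriers are in electronic energy in the gas phase. One level remains, and it too has another functional and another basis set. Set against B3LYP-D3(BJ)/def2-SVP, PBE0-D3(BJ)/def2-TZVP//B3LYP-D3(BJ)/def2-SVP raises the barrier, counted from the separated molecules, by 2.0 kcal/mol; both barriers are in electronic energy in the gas phase.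

With the shifts in hand, I write down the barriers themselves in the same order, opening with the geometry's own level. The barrier in electronic energy above the separated molecules in the gas phase, always with the saddle point and the minima on both sides as optimised at B3LYP-D3(BJ)/def2-SVP, comes to 5.3 kcal/mol at B3LYP-D3(BJ)/def2-SVP, 5.5 kcal/mol at B3LYP-D3(BJ)/6-31G(d), 8.0 kcal/mol at B3LYP-D3(BJ)/def2-TZVP, 10.8 kcal/mol at M06-2X/6-311+G(d,p) and 7.3 kcal/mol at PBE0-D3(BJ)/def2-TZVP.

Now the other end of the path, level by level, in that order again. I open with a reaction energy that comes to -40.5 kcal/mol between the separate, relaxed molecules of the two sides, in electronic energy at B3LYP-D3(BJ)/def2-SVP in the gas phase. With the first single point I get a reaction energy that comes to -41.0 kcal/mol between the separate, relaxed molecules of the two sides, in electronic energy at B3LYP-D3(BJ)/6-31G(d)//B3LYP-D3(BJ)/def2-SVP in the gas phase. The second single point brings a reaction energy that comes to -37.0 kcal/mol between the separate, relaxed molecules of the two sides, in electronic energy at B3LYP-D3(BJ)/def2-TZVP//B3LYP-D3(BJ)/def2-SVP in the gas phase. For the third I get a reaction energy that comes to -44.8 kcal/mol between the separate, relaxed molecules of the two sides, in electronic energy at M06-2X/6-311+G(d,p)//B3LYP-D3(BJ)/def2-SVP in the gas phase. The fourth gives me a reaction energy that comes to -47.6 kcal/mol between the separate, relaxed molecules of the two sides, in electronic energy at PBE0-D3(BJ)/def2-TZVP//B3LYP-D3(BJ)/def2-SVP in the gas phase.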